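`Clc1ccccc1/[CH:9]=[CH:6]/[O:7][CH2:8][CH:5]=[CH2:1]`

The ring of atoms in which the bonds change has six members, which run C9, C6, O7, C8, C5, C1 and close back on C9; at the transition state this ring is a chair. All six atoms belong to one molecule, the ether `Clc1ccccc1/[CH:9]=[CH:6]/[O:7][CH2:8][CH:5]=[CH2:1]`. Its oxygen O7 links two carbon units. On one side stands C6, which bears one hydrogen and is double-bonded to C9. C9 bears one hydrogen and the chlorophenyl group, and as drawn this group and O7 lie trans across that double bond. The chlorine sits on the aromatic carbon next to the one attached to C9. On the other side of O7 stands C8, a methylene carbon joined to C5, which bears one hydrogen and is double-bonded to the terminal methylene carbon C1.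

C9 and C1 are the two ends of this open chain, and O7-C8 is its middle bond. In the reaction, the new bond C9-C1 forms and O7-C8 breaks. C6-O7 rises to a double bond, and so does C8-C5. C9-C6 drops to a single bond, and so does C5-C1.

The product is the aldehyde `Clc1ccccc1[C@H:9]([CH2:1][CH:5]=[CH2:8])[CH:6]=[O:7]`. C6 is now the aldehyde carbon, still bearing its hydrogen, and O7 is the carbonyl oxygen. C9 carries four different substituents: its hydrogen, the chlorophenyl group, the aldehyde carbon C6 and the methylene carbon C1. It is therefore a stereocentre, drawn with one configuration. C1 now lies inside the carbon chain, and C8 has become the terminal methylene carbon of the alkene. The five carbons C6, C9, C1, C5 and C8 form an unbranched chain with the aldehyde at one end and the alkene at the other. The chlorophenyl group ends up on C9, next to the aldehyde carbon, with its chlorine on the same aromatic carbon as in the ether.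

This reaction's class has a card, which rests on 53 reactions of our own computing; each is, as drawn, a Claisen-type [3,3]-sigmatropic rearrangement of an allyl vinyl or allyl aryl ether, sulfide or amine, and has a path that joins its two ends; all of them are computed here along the path that passes through a chair-shaped saddle point, start from a 1-substituted allyl vinyl ether, and vary in the (E) group on the end carbon of the vinyl part. Energies are electronic energies at ωB97M-V/def2-TZVP//B3LYP-D3(BJ)/def2-SVP in the gas phase; a barrier counts from the minimum at the reactant end of the path. On the card the middle eight tenths of the barriers run from 28.3 kcal/mol to 32.2 kcal/mol, around a median of 30.5 kcal/mol. Tried on its own members, each left out in turn, the median of the others misses the calculated barrier by 1.0 kcal/mol on the mean; 79% of these estimates lie within two kcal/mol. Left out in its turn, this reaction is given 30.5 kcal/mol. The barrier from the calculation itself is 30.4 kcal/mol. That lies inside the span of the card's middle eight tenths. At 0.1 kcal/mol too high, the estimate's miss is smaller than the card's mean error of 1.0 kcal/mol. At the saddle point, for C9-C1 the card's middle eight tenths run from 2.35 Å to 2.40 Å, the card's estimate is 2.36 Å, the calculated length 2.40 Å; for O7-C8 the card's middle eight tenths run from 1.92 Å to 1.98 Å, the card's estimate is 1.95 Å, the calculated length 1.98 Å. The saddle point is central, judged by how far the bond changes have come.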